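`CC[C:5](C)=[N+:1]=[N-:3].c1csc([C:9]#[CH:6])c1`

The ring in which the bonds change has five atoms, C5, N1, N3, C6 and C9, and they come from the two molecules on the left of the reaction as drawn: `CC[C:5](C)=[N+:1]=[N-:3].c1csc([C:9]#[CH:6])c1>>CC[C@@:5]1(C)[N:1]=[N:3][CH:6]=[C:9]1c1cccs1`. As drawn, from left to right, this step is a 1,3-dipolar cycloaddition of a diazo compound to an alkyne. One molecule on the left is the diazo compound, a chain of three atoms, C5, N1 and N3, with a formal positive charge on N1 and a formal negative charge on N3. A double bond joins C5 to N1, and C5 carries a methyl and an ethyl group. The other molecule is a terminal alkyne: C9 and C6 share a triple bond, C6 carries a hydrogen, and C9 carries a thiophene ring through the ring carbon next to sulfur. On the right stands one molecule, a five-membered ring that holds both nitrogens and no formal charge. C5-C9 forms, joining the diazo carbon to the alkyne carbon that carries the thiophene ring. N3-C6 forms at the other end, joining the terminal nitrogen to the alkyne carbon that carries the hydrogen. C5-N1 drops to a single bond, and C9-C6 drops to a double bond. C5 is a saturated ring carbon on the right, a stereocentre drawn as one enantiomer. Each reaction energy is the difference between the separate, relaxed molecules of the two sides: what the product side has, less what the reactant side has; the class is one in which two molecules become one; the level is B3LYP-D3(BJ)/def2-SVP in the gas phase, for geometries and harmonic frequencies too; 298.15 K, every species an ideal gas at 1 atm. In electronic energy the reaction energy is -59.4 kcal/mol, in free energy -40.2 kcal/mol: this step's correction comes to +19.2 kcal/mol. +15.8 kcal/mol is the entropy term by itself: two freely moving molecules have become one, which trades translation and rotation for vibration; zero-point energy and thermal enthalpy make up the other +3.4 kcal/mol of the correction. For the 22,021 computed steps of whatever class in which two molecules become one, the largest with 28 non-hydrogen atoms, the corrections have their median at +18.1 kcal/mol; +16.1 kcal/mol to +19.7 kcal/mol holds four in five; for a step whose class is not counted, that gives: electronic reaction energy plus 18.1 kcal/mol, margin 2.0 kcal/mol. That margin comes from the classes counted, most of them cycloadditions, and does not hold for every class: many steps that join two molecules add only about 15 kcal/mol. For the 479 steps counted in this class alone the correction has a median of +17.6 kcal/mol and spans +15.8 kcal/mol to +19.3 kcal/mol in four cases of five; the step told here stands inside that range. With the class known, add 17.6 kcal/mol to a further step's electronic reaction energy to get the one in free energy, with a margin of 1.8 kcal/mol, that range's farthest reach from its median; a margin here is on the correction alone, not on the reaction energy's own accuracy. On this step the coarser rule gives -41.3 kcal/mol against -40.2 kcal/mol computed: 1.1 kcal/mol apart, inside the coarser rule's margin of 2.0 kcal/mol. The class's rule yields -59.4 kcal/mol plus 17.6 kcal/mol, that is -41.8 kcal/mol, and leaves 1.6 kcal/mol to the computed -40.2 kcal/mol: inside the class's margin of 1.8 kcal/mol; here the coarser rule comes nearer.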